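In `C[C:5](=[CH2:6])[CH-:8][N+:1]#[C:7]C(F)F>>C[C:5]1=[CH:8][N:1]=[C:7](C(F)F)[CH2:6]1` one bond has to be made, C7-C6, and none is drawn as broken. C7 carries the difluoromethyl group, C6 is the methylene end of the carbon-carbon double bond, and C5 bears the methyl group. As drawn, C5-C6 drops to a single bond, N1-C7 drops from a triple to a double bond and C8-C5 rises to a double bond. In the reactant C8 carries a formal negative charge and N1 a formal positive charge, and the product has no formal charges. As drawn, from left to right, this step is a 1,5-electrocyclisation of a C-vinyl nitrile ylide.

How high does the saddle point of this closure lie? When that one saddle point is quoted in another kind of energy, where does the number land, and where does it land at other levels on the same geometries?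

To fix the terms, the level is ωB97M-V/def2-TZVP//B3LYP-D3(BJ)/def2-SVP in the gas phase, the energies are given in electronic energy and a barrier is counted from the reactant at its lowest located minimum, unless something else is named. The calculation finds a 12.1 kcal/mol barrier in electronic energy above the reactant at its lowest located minimum at ωB97M-V/def2-TZVP//B3LYP-D3(BJ)/def2-SVP in the gas phase for the closure of C7-C6.

Now the kinds of energy, one after the next, beginning from that bare electronic value. Once zero-point energy enters, the saddle point shows an 11.5 kcal/mol barrier in electronic energy with zero-point energy above the reactant at its lowest located minimum at ωB97M-V/def2-TZVP//B3LYP-D3(BJ)/def2-SVP in the gas phase. Enthalpy is the next kind, and here the closure has an 11.1 kcal/mol barrier in enthalpy above the reactant at its lowest located minimum at ωB97M-V/def2-TZVP//B3LYP-D3(BJ)/def2-SVP in the gas phase. Passing to free energy, the calculation places a 12.1 kcal/mol barrier in free energy (harmonic, 1 atm) above the reactant at its lowest located minimum at ωB97M-V/def2-TZVP//B3LYP-D3(BJ)/def2-SVP in the gas phase on the same saddle point. With the low-frequency treatment changed, the closure has an 11.9 kcal/mol barrier in free energy (low modes after Grimme, 1 atm) above the reactant at its lowest located minimum at ωB97M-V/def2-TZVP//B3LYP-D3(BJ)/def2-SVP in the gas phase. For a dissolved species, the standard state of a free energy is the reference concentration at which that free energy is quoted, where a gas takes a reference pressure. With that reference in place, the closure has a 12.1 kcal/mol barrier in free energy (harmonic, 1 M) above the reactant at its lowest located minimum at ωB97M-V/def2-TZVP//B3LYP-D3(BJ)/def2-SVP in the gas phase. The companion figure is an 11.9 kcal/mol barrier in free energy (low modes after Grimme, 1 M) above the reactant at its lowest located minimum at ωB97M-V/def2-TZVP//B3LYP-D3(BJ)/def2-SVP in the gas phase.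

What remains is the level of theory, with the geometries held fixed. On the geometries optimised at B3LYP-D3(BJ)/def2-SVP, the saddle point's and those of the minima on both sides, the barrier in electronic energy above the reactant at its lowest located minimum in the gas phase comes to 13.8 kcal/mol at B3LYP-D3(BJ)/def2-SVP, 14.4 kcal/mol at M06-2X/6-311+G(d,p), 13.5 kcal/mol at ωB97X-D/def2-SVP and 12.1 kcal/mol at ωB97M-V/def2-TZVP. Taking the shifts one at a time, in electronic energy in the gas phase, the change from B3LYP-D3(BJ)/def2-SVP to M06-2X/6-311+G(d,p)//B3LYP-D3(BJ)/def2-SVP moves the barrier, counted from the reactant at its lowest located minimum, by 0.6 kcal/mol: the two values count as about the same. Likewise, in electronic energy in the gas phase, the change from B3LYP-D3(BJ)/def2-SVP to ωB97X-D/def2-SVP//B3LYP-D3(BJ)/def2-SVP moves the barrier, counted from the reactant at its lowest located minimum, by 0.3 kcal/mol: the two values count as about the same.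

The step ends in the ring `CC1=CN=C(C(F)F)C1`. The step shows a -45.8 kcal/mol reaction energy in electronic energy between the minima at the two ends of the path at B3LYP-D3(BJ)/def2-SVP in the gas phase. It also shows a -52.8 kcal/mol reaction energy in electronic energy between the minima at the two ends of the path at ωB97M-V/def2-TZVP//B3LYP-D3(BJ)/def2-SVP in the gas phase.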